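Start with what you can read off the drawing: `C=CC[N:8]=[N+:2]=[N-:1].CO/[CH:7]=[CH:9]/C>>C=CC[N:8]1[N:2]=[N:1][C@H:7](OC)[C@H:9]1C`. What sits on the reacting atoms? N8 carries an allyl group and stands at one end of the chain N8, N2, N1. C7 carries a methoxy group, C9 carries a methyl group, and you can see that these two carbons share a trans double bond. Which bonds must form? Two of them, N8-C9 and N1-C7, and C9-C7 drops to a single bond, as does N8-N2. You can count five atoms in the product ring: N8, N2, N1, C7 and C9.

As drawn, from left to right, this step is a 1,3-dipolar cycloaddition of an azide to an alkene.

What would you predict from the structures alone? The forecaster reasoned that the methoxy group should ease the barrier relative to a plain alkene. It reasoned that azide additions were sluggish by nature. It expected a cost at both forming bonds from having a group on each alkene carbon. So the forecaster expected a barrier a bit below that of an azide adding to an unactivated alkene. And the far end of the step? The forecaster reasoned that two pi bonds would be traded for two new sigma bonds. It expected the step to be clearly downhill on that trade. It also expected some cost from the new ring and from the lost conjugation of the methoxy oxygen.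

Now you need a convention for the numbers. What follows is electronic energy at ωB97M-V/def2-TZVP on geometries from B3LYP-D3(BJ)/def2-SVP in the gas phase, with each barrier counted from the separated molecules, wherever nothing else is named. How high is the saddle point? The calculation gives a barrier of 22.2 kcal/mol above the separated molecules, in electronic energy at ωB97M-V/def2-TZVP//B3LYP-D3(BJ)/def2-SVP in the gas phase. Concerning the climb, the blind forecast of 18.0 kcal/mol for the barrier in electronic energy above the separated molecules at ωB97M-V/def2-TZVP//B3LYP-D3(BJ)/def2-SVP in the gas phase turned out 4.2 kcal/mol too low.

What happens to that number when you change the level? Keeping the structures of the saddle point and of the minima on both sides as B3LYP-D3(BJ)/def2-SVP gave them, the barrier in electronic energy above the separated molecules in the gas phase is 14.8 kcal/mol at B3LYP-D3(BJ)/def2-SVP, 21.1 kcal/mol at M06-2X/6-311+G(d,p), 24.4 kcal/mol at ωB97X-D/def2-TZVP and 22.2 kcal/mol at ωB97M-V/def2-TZVP. Now take the geometry's own level as your reference. Going from B3LYP-D3(BJ)/def2-SVP to M06-2X/6-311+G(d,p)//B3LYP-D3(BJ)/def2-SVP, in electronic energy in the gas phase, raises the barrier, counted from the separated molecules, by 6.3 kcal/mol. Likewise, going from B3LYP-D3(BJ)/def2-SVP to ωB97X-D/def2-TZVP//B3LYP-D3(BJ)/def2-SVP, in electronic energy in the gas phase, raises the barrier, counted from the separated molecules, by 9.6 kcal/mol.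

Where does the step lead? The path shows a -29.5 kcal/mol reaction energy between the minima at the two ends of the path, in electronic energy at ωB97M-V/def2-TZVP//B3LYP-D3(BJ)/def2-SVP in the gas phase. It also shows a -24.5 kcal/mol reaction energy between the minima at the two ends of the path, in electronic energy at B3LYP-D3(BJ)/def2-SVP in the gas phase. The calculation adds a -31.7 kcal/mol reaction energy between the separate, relaxed molecules of the two sides, in electronic energy at ωB97M-V/def2-TZVP//B3LYP-D3(BJ)/def2-SVP in the gas phase. The blind forecast of -30.0 kcal/mol for the reaction energy in electronic energy between the separate, relaxed molecules of the two sides at ωB97M-V/def2-TZVP//B3LYP-D3(BJ)/def2-SVP in the gas phase turned out 1.7 kcal/mol too high, which counts as a hit.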